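`Clc1ccccc1[C:4]1=[CH:6][CH2:5][CH:1]=[CH:2][CH2:8]1`

How high is the barrier for this step, and what does that one number actually mean?

An ortho-chlorophenyl group sits on C4, and C4 is bonded to C8, which carries H8. H5 sits on C5, which stands across the ring from C8. Here is the step: `Clc1ccccc1[C:4]1=[CH:6][CH2:5][CH:1]=[CH:2][CH2:8]1>>Clc1ccccc1-[c:4]1[cH:6][cH:5][cH:1][cH:2][cH:8]1.[H][H]`. Two bonds break, H5-C5 and C8-H8, and one forms, H5-H8. The step drawn here, read from left to right, is a loss of dihydrogen from a cyclohexa-1,4-diene to an arene.

From the structures alone, the forecaster mistook the two breaking carbon-hydrogen bonds for strong ones, though they are doubly allylic and weak as carbon-hydrogen bonds go, and reasoned that they must weaken before the new H5-H8 bond and the aromatic ring would pay anything back. The forecaster judged that the chlorophenyl group on C4 would touch the barrier only slightly, so the barrier should stay close to that of the ring without this group. For the overall balance, the forecaster reasoned that the new aromatic ring would be a strong gain, but that trading two carbon-hydrogen bonds for one new bond would cost much of it. The forecaster expected the step to end downhill, helped slightly by conjugation between the two rings.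

Now for the numbers. What follows is electronic energy at ωB97M-V/def2-TZVP on geometries from B3LYP-D3(BJ)/def2-SVP in the gas phase wherever nothing else is named, with each barrier counted from the reactant at its lowest located minimum. The calculation gives the step a barrier in electronic energy above the reactant at its lowest located minimum at ωB97M-V/def2-TZVP//B3LYP-D3(BJ)/def2-SVP in the gas phase that comes to 50.5 kcal/mol. The blind forecast of 44.0 kcal/mol for the barrier in electronic energy above the reactant at its lowest located minimum at ωB97M-V/def2-TZVP//B3LYP-D3(BJ)/def2-SVP in the gas phase lies 6.5 kcal/mol under the calculated value.

Let us go through the other kinds of energy for the same saddle point, one at a time. Zero-point energy is the vibrational energy that a molecule keeps even at absolute zero. With that term included, the step has a barrier in electronic energy with zero-point energy above the reactant at its lowest located minimum at ωB97M-V/def2-TZVP//B3LYP-D3(BJ)/def2-SVP in the gas phase that comes to 46.0 kcal/mol. Then comes a barrier in enthalpy above the reactant at its lowest located minimum at ωB97M-V/def2-TZVP//B3LYP-D3(BJ)/def2-SVP in the gas phase that comes to 45.4 kcal/mol. The next entry is a barrier in free energy (harmonic, 1 atm) above the reactant at its lowest located minimum at ωB97M-V/def2-TZVP//B3LYP-D3(BJ)/def2-SVP in the gas phase that comes to 46.7 kcal/mol. Its counterpart at the other standard state is a barrier in free energy (harmonic, 1 M) above the reactant at its lowest located minimum at ωB97M-V/def2-TZVP//B3LYP-D3(BJ)/def2-SVP in the gas phase that comes to 46.7 kcal/mol. Treating the low modes differently brings a barrier in free energy (low modes after Grimme, 1 atm) above the reactant at its lowest located minimum at ωB97M-V/def2-TZVP//B3LYP-D3(BJ)/def2-SVP in the gas phase that comes to 46.5 kcal/mol. The same treatment at the other standard state brings a barrier in free energy (low modes after Grimme, 1 M) above the reactant at its lowest located minimum at ωB97M-V/def2-TZVP//B3LYP-D3(BJ)/def2-SVP in the gas phase that comes to 46.5 kcal/mol.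

There is a second starting point as well: the minimum that sits at the reactant end of the path itself. This second count gives a barrier in electronic energy above the minimum at the reactant end of the path at ωB97M-V/def2-TZVP//B3LYP-D3(BJ)/def2-SVP in the gas phase that comes to 49.5 kcal/mol.

Where does the step lead? The calculation finds a reaction energy of 1.5 kcal/mol in electronic energy between the separate, relaxed molecules of the two sides at ωB97M-V/def2-TZVP//B3LYP-D3(BJ)/def2-SVP in the gas phase. The blind forecast of -9.0 kcal/mol for the reaction energy in electronic energy between the separate, relaxed molecules of the two sides at ωB97M-V/def2-TZVP//B3LYP-D3(BJ)/def2-SVP in the gas phase lies 10.5 kcal/mol under the calculated value. Beside it stands a reaction energy of -0.7 kcal/mol in electronic energy between the minima at the two ends of the path at ωB97M-V/def2-TZVP//B3LYP-D3(BJ)/def2-SVP in the gas phase. The last figure is a reaction energy of -4.0 kcal/mol in electronic energy between the minima at the two ends of the path at B3LYP-D3(BJ)/def2-SVP in the gas phase.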